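`CC(=O)c1ccc([C:1]#[C:5][CH2:4][O:9][S@@:6](C)=O)cc1`

C1-S6 and C4-O9 are the two bonds at stake in `CC(=O)c1ccc([C:1]#[C:5][CH2:4][O:9][S@@:6](C)=O)cc1>>CC(=O)c1ccc([C:1](=[C:5]=[CH2:4])[S@:6](C)(=O)=[O:9])cc1`. The step drawn here, read from left to right, is a [2,3] rearrangement of a propargyl sulfinate to an allenyl sulfone.

Which of the two is new, and which is gone? C1-S6 forms, joining the alkyne carbon that carries the aryl ring to the sulfur. C4-O9 breaks, parting the methylene carbon from the oxygen that links it to the sulfur.

What is the molecule on the left? An aryl ring carries an acetyl group and, para to it, the alkyne C1-C5. C1 is bonded to the ring, and C5 to the methylene carbon C4. C4 bears O9, and O9 is singly bonded to S6, which also holds a methyl group and one doubly bonded oxygen. S6 is drawn as a stereocentre.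

What is the molecule on the right? An allene runs from C1 through C5 to C4, with C4 as its methylene end. C1 holds the aryl ring with its acetyl group, and also S6. S6 bears the methyl group and two doubly bonded oxygens, one of them O9, and these two are alike as drawn.

What do the other bonds among the reacting atoms look like? C1-C5 is triple on the left and double on the right. C5-C4 rises to a double bond, and O9-S6 rises to a double bond.

Which ring do the reacting atoms make? C1, C5, C4, O9 and S6 form a ring of five atoms at the transition state.

The comparison is of electronic energies in the gas phase; both levels are run on one set of geometries, from B3LYP-D3(BJ)/def2-SVP; a reaction energy is the difference between the reactant and the product, each at its lowest located minimum. This step's reaction energy is 1.7 kcal/mol at B3LYP-D3(BJ)/def2-SVP and -12.6 kcal/mol at B3LYP-D3(BJ)/def2-TZVP; the shift is -14.3 kcal/mol; the reaction energy's sign turns between the two levels. For this class (78 counted steps), the shift has its median at -14.3 kcal/mol; -15.3 kcal/mol to -13.1 kcal/mol holds eight of ten; this step, one of those counted, lies inside that span. As to a further step of the class, the estimate of the reaction energy at B3LYP-D3(BJ)/def2-TZVP is the value at B3LYP-D3(BJ)/def2-SVP less 14.3 kcal/mol, give or take 1.2 kcal/mol, that span's farthest reach from its median; it is the shift's spread that the margin measures: how near either level comes to the true value is another matter. Worked on this step, 1.7 kcal/mol less 14.3 kcal/mol makes -12.6 kcal/mol: the value at B3LYP-D3(BJ)/def2-TZVP, to the tenth.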